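Notes to self on the methyl shift in `[H]/N=C(/C[CH:9]([NH2:7])[CH3:4])[C:2](C)=[O:3]`, which ends at `[H]/N=C(/C/[CH:9]=[N:7]/[H])[C:2](C)([OH:3])[CH3:4]`.

Start with what sits where. C9 is a saturated carbon that carries the amino nitrogen N7, the methyl carbon C4, one hydrogen and a methylene link. That methylene leads to an imine carbon, and the imine carbon is bonded directly to the ketone carbon C2. C2 bears the oxygen O3 and a methyl group of its own. N7 holds H7. Counting round C4, C9, N7, H7, O3 and C2 gives the six reacting atoms, and they make up the ring of six atoms at the transition state.

The bookkeeping of bonds is short. C9-C4 breaks and C4-C2 forms, so the methyl group moves from the amine carbon to the ketone carbon. N7-H7 breaks and O3-H7 forms, so the hydrogen moves from nitrogen to oxygen. In the drawn structures C9-N7 rises to a double bond and C2-O3 drops to a single bond. The product has an imine at C9 and a tertiary alcohol at C2.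

What would one expect with no numbers at hand? The forecaster reasoned that a saturated carbon is a costly group to pass between two centres, and it reasoned that the methyl group would have to sit between C9 and C2 on two long partial bonds. The forecaster thought the only relief would come from the hydrogen handed to oxygen, so it expected a very high barrier compared with a simple hydrogen shift. On timing, the forecaster argued that O3 would become basic enough to take H7 only as C4 closes in on C2. It therefore expected C4-C2 to change before N7-H7, and it expected the path to run in two stages, methyl transfer and then hydrogen transfer. The forecaster judged the reaction roughly thermoneutral, so it expected a central transition state.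

Now the calculation. Conventions for everything below: the level is B3LYP-D3(BJ)/def2-SVP in the gas phase and the energies are given in electronic energy, unless something else is named; a barrier is counted from the minimum at the reactant end of the path. Also, by bond order is meant the Wiberg bond order in the IAO basis, by charge the IAO charge.

The thing to look at on the way up is the methyl carbon between its two partners, with the hydrogen still to be placed: at 25% of the stretch of the path in which the bonds change the electronic energy at B3LYP-D3(BJ)/def2-SVP in the gas phase is 49.7 kcal/mol above the minimum at the reactant end of the path, with C4-C2 at 2.42 Å (bond order 0.10), O3-H7 at 1.79 Å (0.07), C9-C4 at 2.18 Å (0.64), N7-H7 at 1.02 Å (0.84).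

Where is the top? Here the transition state lies at 52% of the stretch of the path in which the bonds change. The climb comes out as a barrier of 61.1 kcal/mol in electronic energy above the minimum at the reactant end of the path at B3LYP-D3(BJ)/def2-SVP in the gas phase. A single point on the same geometry gives a barrier of 67.6 kcal/mol in electronic energy above the minimum at the reactant end of the path at ωB97M-V/def2-TZVP//B3LYP-D3(BJ)/def2-SVP in the gas phase. On the height, the blind forecast of 60.0 kcal/mol for the barrier in electronic energy above the minimum at the reactant end of the path at B3LYP-D3(BJ)/def2-SVP in the gas phase came out 1.1 kcal/mol too low, which counts as a hit. As for where the saddle point sits, the blind forecast that the transition state would be central does not hold: judged by how far the bond changes have come, the transition state is early.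

Next question: which bond goes first? For the two carbon-carbon bonds, along the path C9-C4 changes before C4-C2. Against the hydrogen transfer, along the path C9-C4 changes before N7-H7. For the two bonds to H7, along the path N7-H7 and O3-H7 change together. The blind forecast that C4-C2 would change before N7-H7 along the path stays open: the calculation does not settle it. Regarding the number of stages, the forecast that the path would run in two stages does not hold: along the path the bonds change in one stage.

Finally the product end, where the places to check are the new bond at C2 and the hydroxyl hydrogen: at 99% of the stretch of the path in which the bonds change the electronic energy at B3LYP-D3(BJ)/def2-SVP in the gas phase is 20.2 kcal/mol above the minimum at the reactant end of the path, with C4-C2 at 1.66 Å (bond order 0.93), O3-H7 at 0.99 Å (0.71), C9-C4 at 2.70 Å (0.02), N7-H7 at 1.62 Å (0.17).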